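`Cl[C:2]1=[CH:5]CC[CH:7]=[CH:4]1.COC(=O)[CH:1]=[CH2:9]`

Let us draw the ring of atoms in which the bonds change, and go round it: C1, C9, C5, C2, C4, C7, and back to C1. At the saddle point the reacting atoms form a ring of six atoms, endo, with the diene unit s-cis. The diene is `Cl[C:2]1=[CH:5]CC[CH:7]=[CH:4]1`, a chlorine on C2, and a chain of two methylene groups linking C5 to C7. The alkene is `COC(=O)[CH:1]=[CH2:9]`, where C1 bears the methyl ester group and C9 is the methylene end.

What do the drawn structures demand? Two bonds form. C5-C9 is a new bond, and C7-C1 is a new bond. Inside the diene, C5-C2 drops to a single bond and C4-C7 drops to a single bond, while C2-C4 rises to a double bond. In the alkene, C9-C1 drops to a single bond. What we end up with is `COC(=O)[C@@H:1]1[C@H:7]2CC[C@H:5]([C:2](Cl)=[CH:4]2)[CH2:9]1`, a bicyclic skeleton with the chlorine still on C2 and the ester group still on C1.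

Now a word on how the structures were obtained. The saddle point and the minima on both sides of it were optimised at B3LYP-D3(BJ)/def2-SVP in the gas phase, and every other level we write on the board is a single point on those structures. Our convention for what comes next: energies are given in electronic energy at B3LYP-D3(BJ)/def2-SVP in the gas phase, unless something else is named, and a barrier is counted from the separated molecules.

How high is the barrier at each of these levels? How far does the number differ from that of the geometry's own level? And what does each level give for the reaction energy?

We start with the barriers. For this saddle point, the barrier in electronic energy above the separated molecules in the gas phase, always with the saddle point and the minima on both sides as optimised at B3LYP-D3(BJ)/def2-SVP, comes to 9.1 kcal/mol at B3LYP-D3(BJ)/def2-SVP, 20.8 kcal/mol at B3LYP/6-31G(d), 14.3 kcal/mol at M06-2X/6-311+G(d,p), 12.9 kcal/mol at M06-2X/6-31G(d), 16.7 kcal/mol at ωB97M-V/def2-TZVP and 16.6 kcal/mol at ωB97X-D/6-311+G(d,p).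

Next, the reaction energies, taken in the same order of levels. At the geometry's own level we have a -38.5 kcal/mol reaction energy in electronic energy between the separate, relaxed molecules of the two sides at B3LYP-D3(BJ)/def2-SVP in the gas phase. The next entry on the board is a -28.4 kcal/mol reaction energy in electronic energy between the separate, relaxed molecules of the two sides at B3LYP/6-31G(d)//B3LYP-D3(BJ)/def2-SVP in the gas phase. Then come a -39.2 kcal/mol reaction energy in electronic energy between the separate, relaxed molecules of the two sides at M06-2X/6-311+G(d,p)//B3LYP-D3(BJ)/def2-SVP in the gas phase and a -43.2 kcal/mol reaction energy in electronic energy between the separate, relaxed molecules of the two sides at M06-2X/6-31G(d)//B3LYP-D3(BJ)/def2-SVP in the gas phase. The remaining two entries are a -39.7 kcal/mol reaction energy in electronic energy between the separate, relaxed molecules of the two sides at ωB97M-V/def2-TZVP//B3LYP-D3(BJ)/def2-SVP in the gas phase and a -39.9 kcal/mol reaction energy in electronic energy between the separate, relaxed molecules of the two sides at ωB97X-D/6-311+G(d,p)//B3LYP-D3(BJ)/def2-SVP in the gas phase.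

Finally we set each barrier against that of the geometry's own level, one line per level. Going from B3LYP-D3(BJ)/def2-SVP to B3LYP/6-31G(d)//B3LYP-D3(BJ)/def2-SVP, in electronic energy in the gas phase, raises the barrier, counted from the separated molecules, by 11.7 kcal/mol. Going from B3LYP-D3(BJ)/def2-SVP to M06-2X/6-311+G(d,p)//B3LYP-D3(BJ)/def2-SVP, in electronic energy in the gas phase, raises the barrier, counted from the separated molecules, by 5.2 kcal/mol. Going from B3LYP-D3(BJ)/def2-SVP to M06-2X/6-31G(d)//B3LYP-D3(BJ)/def2-SVP, in electronic energy in the gas phase, raises the barrier, counted from the separated molecules, by 3.7 kcal/mol. Going from B3LYP-D3(BJ)/def2-SVP to ωB97M-V/def2-TZVP//B3LYP-D3(BJ)/def2-SVP, in electronic energy in the gas phase, raises the barrier, counted from the separated molecules, by 7.6 kcal/mol. Going from B3LYP-D3(BJ)/def2-SVP to ωB97X-D/6-311+G(d,p)//B3LYP-D3(BJ)/def2-SVP, in electronic energy in the gas phase, raises the barrier, counted from the separated molecules, by 7.5 kcal/mol.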